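`CCO[C:9]1=[CH:2][CH2:10][CH2:11][CH:13]=[C:1]1C.Cl[C:8]#[CH:5]`

Four bonds have to be made or broken, H10-C5, H11-C8, H10-C10 and C11-H11, and the reaction as drawn carries the labels of their carbons: `CCO[C:9]1=[CH:2][CH2:10][CH2:11][CH:13]=[C:1]1C.Cl[C:8]#[CH:5]>>CCO[c:9]1[cH:2][cH:10][cH:11][cH:13][c:1]1C.Cl[CH:8]=[CH2:5]`. As drawn, from left to right, this step is a transfer of two hydrogens from a cyclohexadiene to an alkyne, drawn as one step.

The cyclohexadiene `CCO[C:9]1=[CH:2][CH2:10][CH2:11][CH:13]=[C:1]1C` is a six-membered carbon ring with double bonds between C9 and C2 and between C13 and C1. C9 carries an ethoxy group and its neighbour C1 carries a methyl group. C10 and C11 are neighbouring ring methylene carbons, with H10 on C10 and H11 on C11. The alkyne `[CH:5]#[C:8]Cl` has a triple bond C5-C8, with chlorine on C8 and one hydrogen on C5. H10 passes from C10 to C5, and H11 passes from C11 to C8. On the right stands `CCO[c:9]1[cH:2][cH:10][cH:11][cH:13][c:1]1C`, a benzene ring with ethoxy and methyl groups on neighbouring carbons, where C10 and C11 carry one hydrogen each. Beside it stands chloroethene, `[CH2:5]=[CH:8]Cl`: C8 carries chlorine and the former H11, C5 carries the former H10 and its own hydrogen, and C5-C8 is a double bond. C10-C11, C10-C2 and C11-C13, single in the diene, gain double-bond character in the benzene ring. C9-C2 and C13-C1, double in the diene, are bonds of that same ring.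

The comparison is of electronic energies in the gas phase; one set of geometries, optimised at B3LYP-D3(BJ)/def2-SVP, serves both levels; a reaction energy is the difference between the separate, relaxed molecules of the two sides. The reaction energy of this step is -60.0 kcal/mol at B3LYP-D3(BJ)/def2-SVP, -59.3 kcal/mol at B3LYP-D3(BJ)/def2-TZVP: a shift of +0.7 kcal/mol. Within the class, over 46 counted steps, the median shift is +0.9 kcal/mol, with eight of ten between +0.6 kcal/mol and +1.4 kcal/mol; this step is not among those counted; it lies inside that span. For a further step of this class, add 0.9 kcal/mol to its reaction energy at B3LYP-D3(BJ)/def2-SVP to estimate the one at B3LYP-D3(BJ)/def2-TZVP; 0.5 kcal/mol is the margin, as far as that span reaches from the median; that margin is on the change of level alone; the margin, 0.5 kcal/mol, is more than half of the median's 0.9 kcal/mol: the rule tells which way the reaction energy shifts rather than by how much. This step by the rule: -60.0 kcal/mol plus 0.9 kcal/mol comes to -59.1 kcal/mol; at B3LYP-D3(BJ)/def2-TZVP the calculation gives -59.3 kcal/mol, a gap of 0.2 kcal/mol, inside the margin; without the median shift the two values lie 0.7 kcal/mol apart.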